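Groups on and next to the reacting atoms, reactant to product, as drawn: `C[C:5]([CH-:7][N+:8](C1OCCO1)=[CH2:10])=[C:1](C)[CH3:3]>>C/[C:5](=[CH:7]/[N:8](C1OCCO1)[CH3:10])[C:1](C)=[CH2:3]`. The step drawn here, read from left to right, is a [1,6] shift of hydrogen from a methyl group, cis to the dipole on the far carbon of the vinyl group, to the methylene end of a vinyl azomethine ylide, giving an N-methyl-1-aminodiene.

Reactant side: C10 is a methylene, double-bonded to N8. N8 holds the formal positive charge, and its third substituent is the carbon of a saturated ring. That ring has five members, two of them oxygens, one on each side of the attachment carbon. C7 holds the formal negative charge, carries one hydrogen, and is bonded to N8 and C5. C5 carries a methyl group and is double-bonded to C1. C1 carries two methyl groups, and C3 is the one that supplies H3.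

Product side: no formal charges anywhere. N8 is a neutral amine nitrogen with single bonds to C7, C10 and the ring carbon. C10 is now a methyl group that holds the former H3, and C3 is a terminal methylene. H3-C10 forms and H3-C3 breaks. C3-C1 rises to a double bond and C5-C7 rises to a double bond, while C1-C5 drops to a single bond and N8-C10 drops to a single bond. The diene runs C3, C1, C5, C7, with N8 on its end at C7 and a methyl group on each of C1 and C5.

All energies are electronic energies in the gas phase; both levels are run on one set of geometries, from B3LYP-D3(BJ)/def2-SVP; a reaction energy is the difference between the reactant and the product, each at its lowest located minimum. At M06-2X/def2-TZVP this step's reaction energy is -29.5 kcal/mol; at ωB97M-V/def2-TZVP it is -31.2 kcal/mol; that is a shift of -1.7 kcal/mol. Within the class, over 127 counted steps, the shift has its median at -1.7 kcal/mol; -2.6 kcal/mol to -1.0 kcal/mol holds eight of ten; this step, one of those counted, lies inside that span. For a further step in this class, take 1.7 kcal/mol off its reaction energy at M06-2X/def2-TZVP to estimate the one at ωB97M-V/def2-TZVP, allowing 0.9 kcal/mol, that span's farthest reach from its median; the margin is on the shift between the two levels alone, not on how accurate either level is; in this class the margin exceeds half of the median shift (0.9 kcal/mol against 1.7 kcal/mol): eight of ten counted steps shift the same way, by anything from -2.6 kcal/mol to -1.0 kcal/mol, so the rule gives the direction rather than the size. On this step -29.5 kcal/mol less 1.7 kcal/mol gives -31.2 kcal/mol, which is the value computed at ωB97M-V/def2-TZVP to the tenth; if the 1.7 kcal/mol is left out, the gap comes to 1.7 kcal/mol.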